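Both paths start from the same two molecules: the azide `N#Cc1cccc([N:7]=[N+:6]=[N-:5])c1`, with a cyano group in the meta position of its benzene ring, and the alkene `C[C:1]([N+](=O)[O-])=[CH2:4]`, which carries a methyl group and a nitro group on C1 and ends in the methylene carbon C4. In the azide, N7 bears the benzene ring, N6 is the central atom with a formal positive charge, and N5 is the terminal atom with a formal negative charge. Each path joins the two ends of this nitrogen chain to the two carbons of the alkene, and in both the reacting atoms form a ring of five atoms at the transition state. Two bonds form on each path. C4-C1 drops to a single bond on each path, and so does N7-N6. The product in both cases is a five-membered ring of three nitrogens and two carbons.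

The fork lies in which nitrogen goes to which carbon. On the substituted carbon at terminal nitrogen path, N5-C1 and N7-C4 form, giving `C[C@:1]1([N+](=O)[O-])[N:5]=[N:6][N:7](c2cccc(C#N)c2)[CH2:4]1`: the ring carbon with the methyl and nitro groups is bonded to N5, and the methylene carbon is bonded to the nitrogen that bears the benzene ring. On the substituted carbon at substituted nitrogen path, N7-C1 and N5-C4 form, giving `C[C@:1]1([N+](=O)[O-])[N:7](c2cccc(C#N)c2)[N:6]=[N:5][CH2:4]1`: here the nitrogen with the benzene ring is bonded directly to the carbon with the methyl and nitro groups. Several questions are open. Where do the two transition states lie on the way to their rings? How high is each barrier? How evenly do the two new bonds develop on each path, and where does charge collect on the reacting atoms?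

The saddle points come first. The charges are IAO charges and the bond orders are of Wiberg's kind, in the IAO basis, at B3LYP-D3(BJ)/def2-SVP. As for the position along each path, the transition state is early in both paths. Set side by side, the two paths are about the same in the mean share of their change in bond order that the two forming bonds have made and the charge on N5, all at the transition state.

The heights of the two saddle points come next. Energies are given in electronic energy at ωB97M-V/def2-TZVP//B3LYP-D3(BJ)/def2-SVP in the gas phase, unless something else is named, and a barrier is counted from the separated molecules. For the two transition states, the barrier in electronic energy above the separated molecules at ωB97M-V/def2-TZVP//B3LYP-D3(BJ)/def2-SVP in the gas phase on the substituted carbon at terminal nitrogen path, 18.0 kcal/mol, and that on the substituted carbon at substituted nitrogen path, 17.9 kcal/mol, are about the same. Expressed as a gap, the barrier in electronic energy above the separated molecules at ωB97M-V/def2-TZVP//B3LYP-D3(BJ)/def2-SVP in the gas phase of the substituted carbon at substituted nitrogen path and that of the substituted carbon at terminal nitrogen path lie 0.1 kcal/mol apart, which counts as about the same. On the choice between the two, the substituted carbon at substituted nitrogen path and the substituted carbon at terminal nitrogen path lie too close to name a winner. At the end of each path stands one of the two rings, and for these the reaction energy in electronic energy between the separate, relaxed molecules of the two sides at ωB97M-V/def2-TZVP//B3LYP-D3(BJ)/def2-SVP in the gas phase on the substituted carbon at terminal nitrogen path, -29.8 kcal/mol, and that on the substituted carbon at substituted nitrogen path, -29.6 kcal/mol, are about the same.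

In what, then, do the two transition states differ? The two pairs of forming bonds join different atoms, and the next question is how even each pair is. In the optimised structures, the synchronicity at the transition state of the substituted carbon at terminal nitrogen path, 0.90, is larger than that at the transition state of the substituted carbon at substituted nitrogen path, 0.79. The nitrogen with the benzene ring is bonded to C4 in one product and to C1 in the other. What charge does this atom carry in each saddle point? For N7, the charge on N7 at the transition state of the substituted carbon at terminal nitrogen path, -0.15 e, is more positive than that at the transition state of the substituted carbon at substituted nitrogen path, -0.18 e. And the two carbons of the alkene? One is the methylene end, and the other holds the methyl and nitro groups. The calculation places a charge of -0.23 e on C4 at the transition state of the substituted carbon at terminal nitrogen path and a charge of 0.03 e on C1. The rival structure has a charge of -0.27 e on C4 at the transition state of the substituted carbon at substituted nitrogen path and a charge of 0.08 e on C1.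

The barriers also come in a second set of energies. The barrier in electronic energy above the separated molecules at B3LYP-D3(BJ)/def2-SVP in the gas phase on the substituted carbon at terminal nitrogen path, 12.5 kcal/mol, is higher than that on the substituted carbon at substituted nitrogen path, 11.0 kcal/mol.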